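`O=Cc1ccc([C:9]#[N+:3][S-:8])cc1.N#C[C:4]#[C:2]C#N`

I start with what is drawn. C9 carries a benzene ring, and that ring bears an aldehyde group para to C9. C9 is triply bonded to N3, and N3 is bonded to S8. N3 has the formal plus charge and S8 the formal minus charge. In the other molecule, C4 and C2 are joined by a triple bond, and each of them carries one cyano group. The reaction as drawn is `O=Cc1ccc([C:9]#[N+:3][S-:8])cc1.N#C[C:4]#[C:2]C#N>>N#C[c:4]1[c:9](-c2ccc(C=O)cc2)[n:3][s:8][c:2]1C#N`. Two bonds must form: C9-C4 and S8-C2. The product then has a five-membered ring, running C4, C9, N3, S8, C2 and back to C4. The aryl group stays on C9, and the two cyano groups stay on C4 and C2.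

As drawn, from left to right, this step is a 1,3-dipolar cycloaddition of a nitrile sulfide to an alkyne.

Now I fix the structures that every energy rests on. The saddle point and the minima on both sides were optimised at B3LYP-D3(BJ)/def2-SVP, and each other level here is a single point on those structures. Three questions are open. How high is the barrier at the level of the geometry? What is the reaction energy there? How far do both numbers differ from level to level?

The level is B3LYP-D3(BJ)/def2-SVP in the gas phase and the energies are given in electronic energy, unless something else is named; a barrier is counted from the separated molecules. I begin at that level, where the step has a 2.6 kcal/mol barrier in electronic energy above the separated molecules at B3LYP-D3(BJ)/def2-SVP in the gas phase. The two ends of the step are separated by a reaction energy of -76.3 kcal/mol in electronic energy between the separate, relaxed molecules of the two sides at B3LYP-D3(BJ)/def2-SVP in the gas phase.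

Next I keep the functional and change the basis set. This single point yields a 3.7 kcal/mol barrier in electronic energy above the separated molecules at B3LYP-D3(BJ)/def2-TZVP//B3LYP-D3(BJ)/def2-SVP in the gas phase. Its balance between the two sides is a reaction energy of -75.5 kcal/mol in electronic energy between the separate, relaxed molecules of the two sides at B3LYP-D3(BJ)/def2-TZVP//B3LYP-D3(BJ)/def2-SVP in the gas phase.

Then I try a third basis set under that functional. Here the calculation arrives at a 3.1 kcal/mol barrier in electronic energy above the separated molecules at B3LYP-D3(BJ)/6-31G(d)//B3LYP-D3(BJ)/def2-SVP in the gas phase. The two sides stand at a reaction energy of -76.9 kcal/mol in electronic energy between the separate, relaxed molecules of the two sides at B3LYP-D3(BJ)/6-31G(d)//B3LYP-D3(BJ)/def2-SVP in the gas phase. How does this barrier stand against my starting point? Set against B3LYP-D3(BJ)/def2-SVP, B3LYP-D3(BJ)/6-31G(d)//B3LYP-D3(BJ)/def2-SVP moves the barrier, counted from the separated molecules, by 0.5 kcal/mol, which counts as about the same, both in electronic energy in the gas phase.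

I stay on that basis set for one further level. The step now carries a 12.1 kcal/mol barrier in electronic energy above the separated molecules at B3LYP/6-31G(d)//B3LYP-D3(BJ)/def2-SVP in the gas phase. Its two sides are separated by a reaction energy of -67.5 kcal/mol in electronic energy between the separate, relaxed molecules of the two sides at B3LYP/6-31G(d)//B3LYP-D3(BJ)/def2-SVP in the gas phase. I set this barrier against my starting point too. Set against B3LYP-D3(BJ)/def2-SVP, B3LYP/6-31G(d)//B3LYP-D3(BJ)/def2-SVP raises the barrier, counted from the separated molecules, by 9.5 kcal/mol, both in electronic energy in the gas phase.

Now I change the functional and return to the basis set of the geometry. This level puts the step at a 5.4 kcal/mol barrier in electronic energy above the separated molecules at ωB97X-D/def2-SVP//B3LYP-D3(BJ)/def2-SVP in the gas phase. Its two sides lie apart by a reaction energy of -85.1 kcal/mol in electronic energy between the separate, relaxed molecules of the two sides at ωB97X-D/def2-SVP//B3LYP-D3(BJ)/def2-SVP in the gas phase. What is the shift this time? Set against B3LYP-D3(BJ)/def2-SVP, ωB97X-D/def2-SVP//B3LYP-D3(BJ)/def2-SVP raises the barrier, counted from the separated molecules, by 2.8 kcal/mol, both in electronic energy in the gas phase.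

One level remains, and it pairs another functional with the basis set of my first single point. The step has a 3.9 kcal/mol barrier in electronic energy above the separated molecules at ωB97M-V/def2-TZVP//B3LYP-D3(BJ)/def2-SVP in the gas phase. Between its two sides stands a reaction energy of -88.6 kcal/mol in electronic energy between the separate, relaxed molecules of the two sides at ωB97M-V/def2-TZVP//B3LYP-D3(BJ)/def2-SVP in the gas phase. I close with the shift of this barrier. Set against B3LYP-D3(BJ)/def2-SVP, ωB97M-V/def2-TZVP//B3LYP-D3(BJ)/def2-SVP raises the barrier, counted from the separated molecules, by 1.3 kcal/mol, both in electronic energy in the gas phase.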